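Question: which bonds have to be made and broken in `[CH:5]#[N+:8][CH2-:3].[CH2:4]=[O:2]>>[CH:5]1=[N:8][CH2:3][O:2][CH2:4]1`, and where does this step stand in its class? The step drawn here, read from left to right, is a 1,3-dipolar cycloaddition of a nitrile ylide to a carbonyl group. C5-C4 and C3-O2 have to be made, and no bond between two atoms is lost outright. C4-O2 drops to a single bond. On the left stand two molecules. One is the parent nitrile ylide, a chain of three heavy atoms: C5, bearing one hydrogen, is triply bonded to N8, which carries a positive charge, and N8 is singly bonded to C3, a methylene end with a negative charge. The other is formaldehyde, in which C4 bears two hydrogens and is doubly bonded to O2. On the right stands one neutral molecule, a five-membered ring of C5, N8, C3, O2 and C4. Its one multiple bond is the double bond between C5 and N8, and O2 is an ether oxygen between two methylene carbons, C3 and C4. The energies are electronic, in the gas phase; only the level of the energy changes: the geometries are those of B3LYP-D3(BJ)/def2-SVP; a reaction energy is the difference between the separate, relaxed molecules of the two sides. For this step the calculation gives a reaction energy of -65.0 kcal/mol at M06-2X/def2-TZVP and of -65.6 kcal/mol at ωB97M-V/def2-TZVP: the reaction energy shifts by -0.6 kcal/mol. Over 51 counted steps of this class, the median shift is -1.4 kcal/mol, with eight of ten between -1.8 kcal/mol and -1.0 kcal/mol; this step is among those counted and lies over that span. On a further step of the class, the reaction energy at ωB97M-V/def2-TZVP is estimated as the one at M06-2X/def2-TZVP less 1.4 kcal/mol, allowing 0.4 kcal/mol, that span's farthest reach from its median; the margin tells how well the one level can stand in for the other in this class, not how accurate either is. This step by the rule: -65.0 kcal/mol less 1.4 kcal/mol comes to -66.4 kcal/mol; the calculation at ωB97M-V/def2-TZVP has -65.6 kcal/mol, 0.8 kcal/mol away, outside the margin.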